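The groups on and next to the reacting atoms can be read straight off `O=c1o[cH:9][cH:7][cH:3][cH:8]1.COC[C:4](C(=O)OC)=[CH2:2]>>COC[C@@:4]1(C(=O)OC)[C@H:9]2OC(=O)[C@H:8]([CH:3]=[CH:7]2)[CH2:2]1`. As drawn, from left to right, this step is a Diels-Alder reaction of a 2-pyrone with an alkene. The ring of `O=c1[cH:8][cH:3][cH:7][cH:9]o1` has six atoms: the ring oxygen, the lactone carbonyl carbon, and the four carbons C9, C7, C3 and C8, each bearing one hydrogen. C9 sits next to the ring oxygen, and C8 sits next to the carbonyl carbon. As drawn, the ring has its double bonds at C7-C9 and C8-C3, with the single bond C3-C7 between them. In `[CH2:2]=[C:4](COC)C(=O)OC` the double bond joins C2 and C4. C2 is a methylene end with two hydrogens, while C4 carries a methoxymethyl group and a methyl ester group. Two bonds form: C8-C2 joins the carbon beside the lactone carbonyl to the methylene end, and C9-C4 joins the carbon beside the ring oxygen to the carbon with the two groups. C7-C9, C8-C3 and C2-C4 each drop to a single bond, and C3-C7 rises to a double bond. New in `COC[C@:4]1(C(=O)OC)[CH2:2][C@H:8]2[CH:3]=[CH:7][C@@H:9]1OC2=O` is a six-membered carbon ring made of C2, C4, C9, C7, C3 and C8, spanned from C9 to C8 by the lactone bridge. C4 now bears C2, C9 and its two groups, and C2 is a methylene link between C4 and C8. Geometries from B3LYP-D3(BJ)/def2-SVP; on them electronic energies in the gas phase, barriers from the separated molecules. 18.1 kcal/mol at M06-2X/def2-TZVP, 17.9 kcal/mol at ωB97M-V/def2-TZVP: this step's barrier moves by -0.2 kcal/mol between the two. Over 180 steps of the class, computed alike, that change has a median of +0.1 kcal/mol; its middle eight tenths run from -0.3 kcal/mol to +0.4 kcal/mol: this step lies inside that span. In the median the class hardly moves, by +0.1 kcal/mol: what matters is the allowance; for a next step computed alike expect the barrier at ωB97M-V/def2-TZVP within 0.4 kcal/mol of its barrier at M06-2X/def2-TZVP plus the class's median: it held in eight of ten or more of these steps. This step's own barriers, 18.1 kcal/mol at M06-2X/def2-TZVP and 17.9 kcal/mol at ωB97M-V/def2-TZVP, differ by 0.2 kcal/mol; the sum with the median, 18.2 kcal/mol, is 0.3 kcal/mol off, within the allowance; on this step the median added makes the miss larger, not smaller. This step belongs to the 180 steps counted.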